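The cyclopentyl member: `O=[C:9]1[CH2:4][CH:6]=[CH:3][C@H:7](C2CCCC2)[O:8]1>>O=[C:9]=[O:8].C1CCC(/[CH:7]=[CH:3]\[CH:6]=[CH2:4])C1`. The 3-fluorophenyl member: `O=[C:9]1[CH2:4][CH:6]=[CH:3][C@@H:7](c2cccc(F)c2)[O:8]1>>O=[C:9]=[O:8].Fc1cccc(/[CH:7]=[CH:3]\[CH:6]=[CH2:4])c1`. Taken from left to right as drawn, each of the two reactions is a retro-hetero-Diels-Alder loss of carbon dioxide from a 3,6-dihydro-2-pyranone to a diene.

Same in both members: the six-membered ring on the left-hand side, running C9, C4, C6, C3, C7, O8 and back to C9, with a carbonyl oxygen on C9 and a ring double bond between C6 and C3. Each left-hand side is that one cyclic molecule. Each right-hand side has two molecules: carbon dioxide, built from C9, O8 and the carbonyl oxygen, and an open-chain diene, built from C7, C3, C6 and C4. Two bonds break, C4-C9 and C7-O8, and the ring is gone. C6-C3 drops to a single bond. C4-C6 rises to a double bond, and so does C3-C7. O8-C9 rises to a double bond as well, which completes the carbon dioxide. The one changed group is the substituent on C7: a cyclopentyl ring in the cyclopentyl member, a 3-fluorophenyl ring in the 3-fluorophenyl member. On the left-hand side it sits directly on C7, the ring carbon that carries O8. On the right-hand side it sits directly on C7 again, now the terminal carbon of the diene, and carbon dioxide carries none of it.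

The four reaction energies are electronic energies, computed for the gas phase; for both members the reaction energy is taken between the separate, relaxed molecules of the two sides, right-hand side less left-hand side; reactants and products keep the structures optimised at B3LYP-D3(BJ)/def2-SVP, at whichever level their energy is computed; lower means further towards the negative; at 1.0 kcal/mol or less apart, two reaction energies are too close to call. Taken at B3LYP-D3(BJ)/def2-SVP, the reaction energy is 4.9 kcal/mol in the cyclopentyl member's case and -0.9 kcal/mol in the 3-fluorophenyl member's, so that the 3-fluorophenyl member lies 5.8 kcal/mol lower. The cyclopentyl member has a reaction energy of 4.9 kcal/mol at ωB97M-V/def2-TZVP, the 3-fluorophenyl member one of 0.7 kcal/mol; the 3-fluorophenyl member's reaction energy is the lower of the two, by 4.2 kcal/mol. The 3-fluorophenyl member's reaction energy less the cyclopentyl member's equals the energy of an exchange on paper, in which the 3-fluorophenyl member's reaction runs forwards and the cyclopentyl member's backwards. Between B3LYP-D3(BJ)/def2-SVP and ωB97M-V/def2-TZVP the shifts in reaction energy are 0.0 kcal/mol for the cyclopentyl member, +1.6 kcal/mol for the 3-fluorophenyl member; the difference reads -5.8 kcal/mol at B3LYP-D3(BJ)/def2-SVP and -4.2 kcal/mol at ωB97M-V/def2-TZVP and so changes by 1.6 kcal/mol. The count for this class covers 388 pairs built from 307 reactions: the median sizes are 1.3 kcal/mol for the shift of a reaction energy and 0.4 kcal/mol for the change of a difference; in eight pairs out of ten the change stays at 1.3 kcal/mol or less; for the 286 pairs that can be ranked at B3LYP-D3(BJ)/def2-SVP, the ranking at ωB97M-V/def2-TZVP is the same in 255, reversed in none and too close to call in 31; this pair is one of the pairs counted for the class. If a pair is a new one of this class, carry the difference at B3LYP-D3(BJ)/def2-SVP over unchanged; eight times out of ten the difference at ωB97M-V/def2-TZVP lies within 1.3 kcal/mol of that; the lower member stays the lower in 255 of 286 pairs that can be ranked; a difference changes by 0.4 kcal/mol in the median, a reaction energy on its own shifts by 1.3 kcal/mol: at least twice as much; the counts compare one setting with the other and give no verdict on either level. In this pair the difference changes by 1.6 kcal/mol, outside the rule's 1.3 kcal/mol; and the 3-fluorophenyl member keeps the lower reaction energy from B3LYP-D3(BJ)/def2-SVP to ωB97M-V/def2-TZVP.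

How often such an estimate holds was counted on some computed cases of the class; for further cases it may hold less often.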